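What happens, bond by bond, in the step `O=[C:7]=[C:6](Cl)Cl.C[Si](C)(C)C[C:8]#[C:9]C(F)(F)F>>C[Si](C)(C)C[C:8]1=[C:9](C(F)(F)F)[C:6](Cl)(Cl)[C:7]1=O`, and what does it cost? Two bonds have to form, C6-C9 and C7-C8. No bond breaks outright: C6-C7 drops to a single bond, and C8-C9 is drawn triple on the left and double on the right. The drawn product has a four-membered ring. As drawn, from left to right, this step is a [2+2] cycloaddition of a ketene with an alkyne to a cyclobutenone. Partner A is `O=[C:7]=[C:6](Cl)Cl`, which bears C6 and C7, and partner B is `C[Si](C)(C)C[C:8]#[C:9]C(F)(F)F`, which bears C8 and C9. C6 bears two chlorine atoms, and C7 bears the oxygen of the carbonyl group. C8 carries a methylene group with a trimethylsilyl group on it, and C9 carries the trifluoromethyl group.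

Do the two new bonds grow in step? Which partner gives electrons? How high is the barrier? Start at the transition state. The optimised structure has a single imaginary frequency of 217i cm-1 and 2.70 Å for C6-C9 and 1.74 Å for C7-C8 at the transition state. Bond orders are Wiberg bond orders in the IAO basis and charges are IAO charges, at B3LYP-D3(BJ)/def2-SVP. Which new bond has come further? C7-C8 is further along than C6-C9 at the transition state. In terms of progress, C7-C8 has made 54% of its change in bond order at the transition state, while C6-C9 has made 14% of its change in bond order. Turning to the motion at the saddle point, C7-C8 makes up 98% of the stretching of the two forming bonds in the imaginary mode. For the position on the path, on average the two forming bonds stand at 34% of their change in bond order at the transition state, and the saddle point is early. Inside each partner, the transition state has a C6-C7 bond order of 1.38 at the transition state and a C8-C9 bond order of 2.14.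

Now the electrons. Which partner gives them up as the new bonds form? Among the frontier orbitals, the gap from the HOMO of partner B to the LUMO of partner A at B3LYP-D3(BJ)/def2-SVP, 4.9 eV, is smaller than the gap from the HOMO of partner A to the LUMO of partner B at B3LYP-D3(BJ)/def2-SVP, 6.7 eV. Counting charge on each partner, partner B has given up 0.24 e of charge at the transition state, and partner A has taken up 0.24 e of charge at the transition state. On partner A, the calculation sets C7 with a charge of 0.41 e at the reactant end of the path beside C7 with a charge of 0.30 e at the transition state. On partner B, it sets C9 with a charge of -0.16 e at the reactant end of the path beside C9 with a charge of -0.03 e at the transition state.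

How high is the step, and where does it end? Unless the sentence names something else, read every energy as electronic energy at ωB97M-V/def2-TZVP on geometries from B3LYP-D3(BJ)/def2-SVP in the gas phase and every barrier as measured from the complex of the two partners. The calculation gives a barrier of 24.9 kcal/mol above the complex of the two partners, in electronic energy at ωB97M-V/def2-TZVP//B3LYP-D3(BJ)/def2-SVP in the gas phase. The step closes with a reaction energy that comes to -53.7 kcal/mol between the minima at the two ends of the path, in electronic energy at ωB97M-V/def2-TZVP//B3LYP-D3(BJ)/def2-SVP in the gas phase.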